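`C/[N+:2]([CH2-:3])=[CH:9]/C.CCO[C:5]#[CH:7]`

Draw the four azomethine ylides side by side and the eye goes to C9. Here is the methyl member with its labels: `C/[N+:2]([CH2-:3])=[CH:9]/C`. C3 is a bare methylene end with the formal negative charge, N2 holds a methyl group and the formal positive charge, and C9, double-bonded to N2, holds one hydrogen and the group that varies. The other partner is the same throughout, `[CH:7]#[C:5]OCC`: its triple bond joins C5, which holds the ethoxy group, to C7, which holds a hydrogen.

The whole change as drawn is `C/[N+:2]([CH2-:3])=[CH:9]/C.CCO[C:5]#[CH:7]>>CCO[C:5]1=[CH:7][CH2:3][N:2](C)[C@@H:9]1C`. Two bonds form, C9-C5 and C3-C7, and the product is a five-membered ring of N2, C3, C7, C5 and C9. In that ring a double bond remains between C5 and C7, and the N2-C9 double bond has dropped to a single bond. The other members change the group on C9 and nothing else: the acetyl member `[CH2-:3]/[N+:2](C)=[CH:9]\[C:8](C)=[O:6]`, the ethyl member `[CH2-:3]/[N+:2](C)=[CH:9]\CC` and the vinyl member `C=C/[CH:9]=[N+:2](\[CH2-:3])C`. Methyl and ethyl put a saturated carbon on C9. Acetyl and vinyl put a double-bonded carbon there: C8, joined to O6, in the acetyl member, and a carbon joined to a second carbon in the vinyl member. In every case the varied group sits directly on an atom that takes up a new bond.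

The forecaster reasoned that the ethoxy group on C5 would make the alkyne rich in electrons, and that the barrier would depend mainly on how low the ylide's empty orbital would lie. From the structures one would expect the acetyl member to have the lowest barrier, with its carbonyl pulling that orbital down. The vinyl member should come above acetyl, with a mild lowering of the orbital and some stabilising of the free ylide. The forecaster judged that methyl and ethyl would sit above both, as plain donor groups with nothing to offer such an alkyne. The forecaster expected that ethyl would have the highest barrier, with a little more hindrance near C9 and slightly more donation than methyl.

A word on the energies first: energies are given in electronic energy at ωB97M-V/def2-TZVP//B3LYP-D3(BJ)/def2-SVP in the gas phase and a barrier is counted from the separated molecules, unless something else is named. The blind forecast that the barriers would rise in the order the acetyl member, the vinyl member, the methyl member and the ethyl member does not hold: in rising order of the barrier in electronic energy above the separated molecules at ωB97M-V/def2-TZVP//B3LYP-D3(BJ)/def2-SVP in the gas phase: the vinyl member, 0.9 kcal/mol, and the ethyl member, 1.3 kcal/mol, and the methyl member, 1.3 kcal/mol, about the same; the acetyl member, 5.0 kcal/mol. The four groups on C9 span a range of 4.1 kcal/mol between the lowest and the highest value of the barrier in electronic energy above the separated molecules at ωB97M-V/def2-TZVP//B3LYP-D3(BJ)/def2-SVP in the gas phase in the series.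

What about the reaction energy, member by member? In rising order of the reaction energy in electronic energy between the separate, relaxed molecules of the two sides at ωB97M-V/def2-TZVP//B3LYP-D3(BJ)/def2-SVP in the gas phase: the ethyl member, -97.2 kcal/mol; the methyl member, -96.1 kcal/mol; the vinyl member, -92.2 kcal/mol; the acetyl member, -81.5 kcal/mol.

Then the transition state itself, and two terms for reading it. By bond order is meant the Wiberg bond order in the IAO basis, by charge the IAO charge, at B3LYP-D3(BJ)/def2-SVP. The transition state is early in all four members. The figures come from the two new bonds. On average the two forming bonds stand at 17% of their change in bond order at the transition state of the methyl member, and on average the two forming bonds stand at 22% of their change in bond order at the transition state of the acetyl member. On average the two forming bonds stand at 16% of their change in bond order at the transition state of the ethyl member, and on average the two forming bonds stand at 19% of their change in bond order at the transition state of the vinyl member.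

How evenly do the two bonds share the work? C9-C5 and C3-C7 are about equally far along at the transition state of the methyl member, and at the transition state of the acetyl member, C3-C7 and C9-C5 are about equally far along. The measure of evenness here is the synchronicity: the calculation has a synchronicity of 0.89 at the transition state of the methyl member beside a synchronicity of 0.94 at the transition state of the acetyl member. C9-C5 and C3-C7 are about equally far along at the transition state of the ethyl member, and at the transition state of the vinyl member, C3-C7 and C9-C5 are about equally far along. The same measure gives a synchronicity of 0.90 at the transition state of the ethyl member and a synchronicity of 0.94 at the transition state of the vinyl member.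

Now the charges on the two ylide carbons. C9 is the carbon with the varied group on it: in rising order of the charge on C9 at the transition state: the acetyl member, -0.20 e; the ethyl member, -0.14 e, and the methyl member, -0.13 e, and the vinyl member, -0.13 e, about the same. C3 is the methylene end, with hydrogens on it in all four members: in rising order of the charge on C3 at the transition state: the ethyl member, -0.33 e, and the methyl member, -0.32 e, about the same; the vinyl member, -0.27 e; the acetyl member, -0.20 e.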